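The question is this: when a hydrogen molecule adds across the carbon-oxygen double bond of `[H]/N=N\N=C=O`, which bonds change, how high is the barrier, and where on the path does the transition state lie?

The reaction as drawn is `[H]/N=N\N=[C:6]=[O:1].[H][H]>>[H]/N=N\N=[CH:6]\[OH:1]`. At the reactant end of the path stand two separate molecules. One is an open chain of three nitrogen atoms, with a hydrogen atom on the terminal nitrogen and a double bond between the first two nitrogen atoms. The third nitrogen is joined to C6 by a double bond, and C6 carries a second double bond to O1. Neither C6 nor O1 bears a hydrogen atom. The other molecule is the hydrogen molecule, in which Ha and Hb are held by a single bond.

Now read across to the product as drawn. C6 bears Hb, and O1 bears Ha, so C6-Hb and O1-Ha are new bonds and Ha-Hb breaks. Two bonds form and one breaks. C6-O1 drops to a single bond. The double bond between C6 and the nitrogen stands on both sides of the arrow, and so does the rest of the nitrogen chain. The two hydrogen atoms of the molecule thus end up on neighbouring atoms.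

Several things are open. How high is the barrier? Where on the stretch in which the bonds change does the transition state lie? What do the changing bonds look like there? And do the bonds change together or one after the other?

The numbers need two conventions. Energies are given in electronic energy at B3LYP-D3(BJ)/def2-SVP in the gas phase, unless something else is named, and a barrier is counted from the complex of the two partners. By bond order is meant the Wiberg bond order in the IAO basis, by charge the IAO charge.

Three bonds are worth following along the path: C6-Hb, O1-Ha and Ha-Hb, each with its length and its bond order. On the reactant side of the stretch, 2% into the stretch of the path in which the bonds change, the electronic energy at B3LYP-D3(BJ)/def2-SVP in the gas phase stands at 19.2 kcal/mol above the complex of the two partners; C6-Hb is 1.89 Å long (bond order 0.04), O1-Ha is 2.00 Å long (0.01), Ha-Hb is 0.74 Å long (0.88).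

The next place to look at is the transition state. Its optimised structure has the reacting atoms in a ring of four atoms: C6, O1, Ha and Hb. How high does it stand? The calculation finds a barrier in electronic energy above the complex of the two partners at B3LYP-D3(BJ)/def2-SVP in the gas phase that comes to 65.0 kcal/mol. Beside it stands a barrier in electronic energy above the complex of the two partners at ωB97M-V/def2-TZVP//B3LYP-D3(BJ)/def2-SVP in the gas phase that comes to 64.7 kcal/mol.

Where does it lie? The transition state comes at 60% of the stretch of the path in which the bonds change, and judged by how far the bond changes have come, the transition state is central. What do the three bonds look like at that place? 60% into the stretch of the path in which the bonds change, the electronic energy at B3LYP-D3(BJ)/def2-SVP in the gas phase stands at 65.0 kcal/mol above the complex of the two partners; C6-Hb is 1.38 Å long (bond order 0.41), O1-Ha is 1.37 Å long (0.21), Ha-Hb is 1.03 Å long (0.28). How does Ha-Hb stand beside the two new bonds there? At the transition state, Ha-Hb is further along than C6-Hb, and at the transition state, O1-Ha is less advanced than Ha-Hb.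

Now the question of order over the whole stretch. Along the path the bonds change in one stage. Bond by bond, Ha-Hb reaches half of its change at 47% of the stretch of the path in which the bonds change, C6-Hb reaches half of its change at 62% of that stretch, and O1-Ha reaches half of its change at 71% of that stretch.

The remaining point lies beyond the transition state, and the same three bonds are the ones to read there. 97% into the stretch of the path in which the bonds change, the electronic energy at B3LYP-D3(BJ)/def2-SVP in the gas phase stands at 18.2 kcal/mol above the complex of the two partners; C6-Hb is 1.17 Å long (bond order 0.85), O1-Ha is 1.01 Å long (0.75), Ha-Hb is 1.50 Å long (0.01). The point at 97% of that stretch is not the path's end: its energy stands 33.3 kcal/mol above the minimum at the product end of the path. The step comes out with a -15.1 kcal/mol reaction energy in electronic energy between the minima at the two ends of the path at B3LYP-D3(BJ)/def2-SVP in the gas phase.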